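The bonds to be made and changed, by atom label, are all in this scheme: `c1coc([C:2]([CH:1]=[CH2:5])=[O:9])c1.C1C[CH:7]=[CH:3]1>>c1coc([C:2]2=[CH:1][CH2:5][C@H:3]3CC[C@H:7]3[O:9]2)c1`. On the left stand the heterodiene `C=CC(=O)c1ccco1` and the alkene `C1=CCC1`, and on the right stands the product `C1=C(c2ccco2)O[C@@H]2CC[C@@H]2C1`. The step drawn here, read from left to right, is a hetero-Diels-Alder reaction of a heterodiene with an alkene.

Start with the heterodiene, a ketone. The four atoms that react in it are the chain O9, C2, C1, C5: O9 is the carbonyl oxygen, C2 the carbonyl carbon, C1 the inner vinyl carbon with one hydrogen, and C5 the methylene end with two hydrogens. C2 also carries a furan ring, a five-membered ring attached through the carbon next to its ring oxygen. That furan is the one substituent on the chain, as neither C1 nor C5 bears any group beyond its hydrogens.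

The alkene is cyclobutene, a four-membered ring with its double bond between C3 and C7. Each of these two carbons has one hydrogen and one neighbouring ring methylene, and those two methylenes are bonded to each other. Nothing else sits on either alkene carbon.

Now the changes, bond by bond. C5-C3 forms, which ties the methylene end of the chain to one alkene carbon. O9-C7 forms, which ties the carbonyl oxygen to the other alkene carbon. Those are the two new bonds. C3-C7 drops to a single bond. C5-C1 drops to a single bond as well, and so does C2-O9, which turns the carbonyl into a plain carbon-oxygen link. C1-C2 rises to a double bond. No pair of atoms bonded on the left comes apart altogether.

In the product a new ring runs through O9, C2, C1, C5, C3 and C7, so it contains one oxygen atom. It shares C3-C7 with the four-membered ring, which survives as a saturated ring. C2 keeps its furan and now carries O9 and the double bond to C1 as well. At the saddle point the reacting atoms form a ring of six atoms, and the transition state is endo.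

Energies are electronic, at B3LYP-D3(BJ)/def2-SVP in the gas phase, counted from the complex of the two partners; how far a bond has come means the share made of its change in Wiberg bond order between the path's two ends. 18.1 kcal/mol is the barrier, -31.1 kcal/mol the reaction energy. At the saddle point C5-C3 measures 2.02 Å (bond order 0.46) and O9-C7 measures 2.23 Å (bond order 0.26). The 165 steps of its class, computed alike, have a median of 35% for how far the two forming bonds have come at the saddle point, and eight of ten lie between 28% and 42%; here it is 37% on the mean: this step lies inside that span. Halved at the median of their reaction energies, -29.0 kcal/mol, these steps show a median of 30% at the saddle points of the more downhill half and of 39% in the other half: in this class the bonds have come less far at the saddle points of the more downhill steps; this step is of the more downhill half. Beside two other classes computed alike, from the most downhill on, each with its median reaction energy and the median of how far the bonds have come at its saddle points: 158 steps of the kind a 1,3-dipolar cycloaddition of an azimine to an alkyne: -51.5 kcal/mol, 30%; this step's own class, 165 steps: -29.0 kcal/mol, 35%; 71 steps of the kind a 1,3-dipolar cycloaddition of nitrous oxide to an alkene: +0.9 kcal/mol, 42%. Of every 100 steps of this step's class 63 have the bond in C5-C3's place further along at the saddle point, 0 the one in O9-C7's place, and in 37 the two are level or no call can be made; in this step C5-C3 is the further along. On a next step of this step's class allow for 7 points to either side of the class's median: eight of ten or more of its steps lie within that; less far the more downhill that next step is. At the more reliable ωB97M-V/def2-TZVP the median reaction energy for the 1,3-dipolar cycloaddition of nitrous oxide to an alkene would be about -5 kcal/mol in place of +0.9 kcal/mol, so over half of the steps counted for it are downhill, not uphill.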